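The bonds that have to be made and broken can be read off the labelled reaction `[CH:3]#[N+:1][CH2-:4].CC(C)[C:5]#[C:2]C>>CC(C)[C:5]1=[C:2](C)[CH:3]=[N:1][CH2:4]1`. The step drawn here, read from left to right, is a 1,3-dipolar cycloaddition of a nitrile ylide to an alkyne. Two bonds form, C3-C2 and C4-C5, each joining a carbon of the ylide to a carbon of the alkyne. No pair of atoms is cut apart; what is gone on the product side are the two triple bonds of the reactants. C2-C5, triple in the alkyne, is drawn as a double bond in the product, and the triple bond between carbon and nitrogen in the ylide is drawn there as a double bond too. The ylide is a chain of three heavy atoms: C3 carries one hydrogen, N1 in the middle has a formal positive charge, and C4, a methylene end, has a formal negative charge. In the alkyne, C2 carries a methyl group and C5 an isopropyl group. The product is a single neutral molecule, a five-membered ring of four carbons and one nitrogen. A single level serves throughout, B3LYP-D3(BJ)/def2-SVP in the gas phase, for geometries and harmonic frequencies too; in this class two molecules become one; the two reaction energies told here are taken between the separate, relaxed molecules of the two sides, as the product side's energy less the reactant side's; free energies are for ideal gases at 298.15 K, each species at 1 atm. The electronic reaction energy of this step, -89.5 kcal/mol, becomes -70.7 kcal/mol in free energy: the correction amounts to +18.8 kcal/mol. Two molecules end as one, so free motion has turned into vibration: the entropy term alone comes to +14.5 kcal/mol; zero-point energy and thermal enthalpy make up the other +4.3 kcal/mol of the correction. Over all 22,021 computed steps in which two molecules become one, whatever their class, none larger than 28 non-hydrogen atoms, the corrections centre on a median of +18.1 kcal/mol, with four in five between +16.1 kcal/mol and +19.7 kcal/mol; for a similar step of a class not counted here: add 18.1 kcal/mol to its electronic reaction energy; margin 2.0 kcal/mol. That count is mostly of cycloadditions, though, and a whole class of any kind can lie outside its margin, often at about 15 kcal/mol. +19.5 kcal/mol is the median correction of 296 counted steps of this one class; four in five of them lie from +18.7 kcal/mol to +20.5 kcal/mol; the step told here stands inside that range. The class's rule gives a further step's reaction energy in free energy as its electronic reaction energy plus 19.5 kcal/mol, give or take 1.0 kcal/mol, as far as that range reaches from the median; it is the correction's spread that the margin measures: how accurate the reaction energy is at this level is another matter. For this step the coarser estimate is -71.4 kcal/mol, the computed value -70.7 kcal/mol: 0.7 kcal/mol away, inside the coarser rule's margin of 2.0 kcal/mol. The class's rule on this step: -89.5 kcal/mol plus 19.5 kcal/mol gives -70.0 kcal/mol, 0.7 kcal/mol from the computed -70.7 kcal/mol, inside the class's margin of 1.0 kcal/mol; on this step neither rule is the closer.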